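Start with the drawing and trust nothing beyond it: `FC(F)(F)O/[C:1](=[CH:9]\CCC[CH:4]=[CH2:6])[CH:5]=[CH2:3]>>FC(F)(F)O[C:1]1=[CH:5][CH2:3][CH2:6][C@H:4]2CCC[C@@H:9]21`. C1 carries the trifluoromethoxy group through its oxygen, is drawn double to C9 and single to C5, and C5 is drawn double to the methylene end C3. C9 carries one hydrogen and a chain of three methylene groups. That chain ends at C4, which carries one hydrogen and is drawn double to the methylene end C6. So C3 and C6 bear only hydrogens, while C9 and C4 are tied to each other through the chain, and the oxygen substituent stands on C1, right next to C9.

The step drawn here, read from left to right, is an intramolecular Diels-Alder reaction.

Which bonds change can be read off the two sides of the arrow. C9-C4 and C3-C6 form. C1-C5 rises to a double bond, and C9-C1, C5-C3 and C4-C6 each drop to a single bond. The drawn product has a six-membered ring fused to a five-membered ring. The trifluoromethoxy group still stands on C1 there. The drawing says what changes; it leaves open the height of the path and the place of the saddle point.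

Numbers need their terms, and these come first: here the level is B3LYP-D3(BJ)/def2-SVP in the gas phase, energies are told in electronic energy and a barrier is measured from the minimum at the reactant end of the path, save where something else is named. Likewise, the bond orders are of Wiberg's kind, in the IAO basis.

What do C9-C4 and C3-C6 measure on the climb, and what has the energy reached there? Once 25% of the stretch of the path in which the bonds change lies behind, the electronic energy at B3LYP-D3(BJ)/def2-SVP in the gas phase has come to 16.3 kcal/mol above the minimum at the reactant end of the path; C9-C4 measures 2.42 Å (bond order 0.14), C3-C6 measures 2.47 Å (0.15).

Where, along that stretch, does the transition state lie? The transition state comes at 45% of the stretch of the path in which the bonds change. How far have the bond changes come there? Judged by how far the bond changes have come at the transition state, 37% on average (under 40% early, over 60% late), the transition state is early; the per cent of the stretch says where it lies on the way, which is another measure. The path runs in one stage. At that saddle point the rings meet at C9-C4, and the ring fusion is trans.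

How high is that saddle point? The calculation gives a barrier that comes to 20.4 kcal/mol in electronic energy above the minimum at the reactant end of the path at B3LYP-D3(BJ)/def2-SVP in the gas phase. Beside it stands a barrier that comes to 24.9 kcal/mol in electronic energy above the minimum at the reactant end of the path at ωB97M-V/def2-TZVP//B3LYP-D3(BJ)/def2-SVP in the gas phase.

Now back to C9-C4 and C3-C6: what do they measure on the far side of the saddle point? Once 74% of the stretch of the path in which the bonds change lies behind, the electronic energy at B3LYP-D3(BJ)/def2-SVP in the gas phase has come to 4.8 kcal/mol above the minimum at the reactant end of the path; C9-C4 measures 1.93 Å (bond order 0.75), C3-C6 measures 1.91 Å (0.82).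

Is that all? At 74% of that stretch the path is not yet at its end: the energy there lies 40.0 kcal/mol above the minimum at the product end of the path. The whole step carries a reaction energy of -35.2 kcal/mol in electronic energy between the minima at the two ends of the path at B3LYP-D3(BJ)/def2-SVP in the gas phase.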